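Let us put on the board what the forecaster could see and what it could not. It had the two drawn structures, the product, the list of bonds that change, and the question. It had no energy, no length, no bond order from any calculation. Here is the reaction with its labels: `Cl[C:4]#[N+:1][O-:3].CC(=O)OC[CH:5]=[C:8](C)C>>CC(=O)OC[C@@H:5]1[O:3][N:1]=[C:4](Cl)[C:8]1(C)C`. To fix the names, partner A is `[O-:3][N+:1]#[C:4]Cl`, which bears N1, O3 and C4, and partner B is `CC(=O)OC[CH:5]=[C:8](C)C`, which bears C5 and C8.

What can we read off the drawing ourselves? In partner A the chlorine stands on C4, N1 sits in the middle, and O3 is the end that carries the formal negative charge. In partner B the carbon C8 bears two methyl groups, and C5 bears one hydrogen and the methylene that leads to the acetate. C4-C8 forms and O3-C5 forms, so a ring of five atoms closes. In the product C8 is a quaternary carbon. The triple bond C4-N1 drops to a double bond, and the double bond C8-C5 drops to a single bond.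

Now the forecaster's line of thought. The forecaster reasoned that the chlorine-bearing carbon of the dipole would have to approach past two methyl groups on its way to the alkene carbon. It thought that the more substituted alkene end would pair more naturally with the oxygen end of the dipole, so the electronic pairing on this path should be imperfect too. Both points were expected to push the barrier up relative to a plain terminal alkene. The forecaster judged that the chlorine would keep the dipole reactive and that the ester would only dampen the alkene slightly from a distance. The forecaster assumed that counting from the complex should spare part of the entropy cost. For the geometry, the forecaster argued that carbon-carbon overlap would drive the approach, so the carbon-carbon contact should be the tighter of the two and the carbon-oxygen contact should stay more extended. With both contacts still stretched and the alkene only partly pyramidalised, the forecaster pictured a transition state of central position.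

On to the computed saddle point, beginning with geometry. The reacting atoms form a ring of five atoms there, and along the path the bonds change in one stage. The optimised structure has C4-C8 measuring 2.31 Å at the transition state. The forecast of 2.20 Å for C4-C8 was 0.11 Å too short, which counts as a hit. For reference, the finished bond shows up as C4-C8 measuring 1.52 Å at the product end of the path. The other new contact appears as O3-C5 measuring 2.41 Å at the transition state. On that distance, the forecast of 2.32 Å for O3-C5 was 0.09 Å too short, which counts as a hit. The path then ends with O3-C5 measuring 1.45 Å at the product end of the path.

How far have the bonds come? A word on definitions before we answer: by bond order is meant the Wiberg bond order in the IAO basis, by charge the IAO charge, at B3LYP-D3(BJ)/def2-SVP. At the saddle point we find a C4-C8 bond order of 0.23 at the transition state and an O3-C5 bond order of 0.18. Among the bonds that are being given up, the calculation has a C4-N1 bond order of 2.06, a C8-C5 bond order of 1.61 and an O3-N1 bond order of 1.41. Put on a common scale, on average the two forming bonds stand at 22% of their change in bond order. As to where the saddle point lies along the path, the blind forecast that the transition state would be central does not hold: the transition state is early.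

Which way does charge move between the two molecules? In the frontier orbitals, the gap from the HOMO of partner B to the LUMO of partner A at B3LYP-D3(BJ)/def2-SVP, 6.3 eV, is smaller than the gap from the HOMO of partner A to the LUMO of partner B at B3LYP-D3(BJ)/def2-SVP, 7.3 eV. In the charges, partner B has given up 0.07 e of charge at the transition state.

Now the energies, and the convention goes on the board before any of them: barriers are counted from the complex of the two partners; unless something else is named they are given in free energy (low modes after Grimme, 1 M), in the gas phase, at ωB97M-V/def2-TZVP//B3LYP-D3(BJ)/def2-SVP. The step closes with a -50.0 kcal/mol reaction energy in free energy (low modes after Grimme, 1 M) between the minima at the two ends of the path at ωB97M-V/def2-TZVP//B3LYP-D3(BJ)/def2-SVP in the gas phase. How high is the climb? At the geometry's own functional we get a barrier in free energy (low modes after Grimme, 1 M) above the complex of the two partners at B3LYP-D3(BJ)/def2-SVP in the gas phase that comes to 13.6 kcal/mol. A second functional yields a barrier in free energy (low modes after Grimme, 1 M) above the complex of the two partners at PBE0-D3(BJ)/def2-TZVP//B3LYP-D3(BJ)/def2-SVP in the gas phase that comes to 14.9 kcal/mol. The reference treatment gives a barrier in free energy (low modes after Grimme, 1 M) above the complex of the two partners at ωB97M-V/def2-TZVP//B3LYP-D3(BJ)/def2-SVP in the gas phase that comes to 17.0 kcal/mol. The blind forecast of 22.0 kcal/mol for the barrier in free energy (low modes after Grimme, 1 M) above the complex of the two partners at ωB97M-V/def2-TZVP//B3LYP-D3(BJ)/def2-SVP in the gas phase was 5.0 kcal/mol too high.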